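`C[C:4]1=[C:8](C)[C@H:7](CC#N)[C:2]1=O`

Methyl groups sit on C4 and C8, a hydrogen and a cyanomethyl group on C7, and a carbonyl oxygen on C2 in the reaction as drawn, `C[C:4]1=[C:8](C)[C@H:7](CC#N)[C:2]1=O>>C[C:4](/[C:8](C)=[CH:7]\CC#N)=[C:2]=O`. As drawn, from left to right, this step is an electrocyclic ring opening of a cyclobutenone to a vinylketene.

The reactant is a four-membered ring that runs from C2 to C4, on to C8 and C7, and back to C2. C2 is the carbonyl carbon of the ring and is bonded to both C4 and C7. C4 and C8 share the carbon-carbon double bond of the ring, and each of them carries its methyl group as the one substituent outside the ring. C7 is the saturated ring carbon and the one stereocentre of the molecule. A methylene carbon links it to the cyano group, which lies outside the reacting atoms. Reactant and product are isomers: no atom enters or leaves, and the hydrogen on C7 stays there.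

Four bonds change, all of them among the four ring carbons. C2-C7 breaks, and the ring opens there. C2-C4 rises to a double bond, C4-C8 drops to a single bond, and C8-C7 rises to a double bond. The carbon-oxygen bond and both methyl groups stand as drawn on each side of the arrow. The product, `C[C:4](/[C:8](C)=[CH:7]\CC#N)=[C:2]=O`, is an open chain with two new double bonds. C2 now bears only C4 and the oxygen, each through a double bond. C7 has become an alkene carbon with no stereocentre, and the drawing places C4 and the cyanomethyl group on the same side of C8-C7.

Electronic energies in the gas phase, barriers from the reactant at its lowest located minimum; both levels on geometries from B3LYP-D3(BJ)/def2-SVP. +3.0 kcal/mol: by so much this step's barrier moves from B3LYP-D3(BJ)/def2-SVP, 30.7 kcal/mol, to ωB97M-V/def2-TZVP, 33.7 kcal/mol. That move has a median of +3.4 kcal/mol in its class (578 steps computed alike) and runs from +2.4 kcal/mol to +4.4 kcal/mol in eight of ten: this step lies inside that span. In eight of ten or more of these steps the class's median, added to the barrier at B3LYP-D3(BJ)/def2-SVP, gave the barrier at ωB97M-V/def2-TZVP to within 1.0 kcal/mol: on a next step of the class computed alike allow for that much. This step's own sum, 34.1 kcal/mol, misses its barrier at ωB97M-V/def2-TZVP by 0.4 kcal/mol: within the allowance.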